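What the forecaster had: the structures, the bonds that change, the level, the medium and the questions. What it lacked: any number from the calculation. So these notes go in that order, structures and reasoning first, numbers afterwards.

The step as drawn: `CC(=O)O[C@H]1C(C)(C)[C@H:7]2[C:5](=O)[O:1][C@@H:8]1[CH:6]=[CH:3]2>>O=[C:5]=[O:1].CC(=O)O[C@H]1C(C)(C)[CH:7]=[CH:3][CH:6]=[CH:8]1`

The step drawn here, read from left to right, is a retro-Diels-Alder loss of carbon dioxide from the bicyclic adduct of a 2-pyrone and an alkene.

Reading the left side first. C7 and C8 are the two bridgeheads of the bicycle. C7 carries C5, C5 bears the carbonyl oxygen, and C5 is joined to O1, which closes onto C8. That lactone bridge spans the carbon ring. A second link between the bridgeheads is the alkene of C3 and C6, with C3 on C7 and C6 on C8. The third link runs through two saturated carbons: the one with the two methyl groups stands on C7, and the one with the acetate ester group stands on C8.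

Now the right side. C7-C5 and C8-O1 break, and the bridge leaves as carbon dioxide, where O1-C5 rises to a double bond. In the ring that remains, C7-C3 and C6-C8 rise to double bonds and C3-C6 drops to a single bond.

The forecaster pictured six electrons moving in a ring. It expected C7-C5 and C8-O1 to break in the same transition state, with unequal progress. The forecaster reasoned that the remaining ring would gain full conjugation (a mistake, as the ring keeps its saturated carbons and gains only a conjugated diene) and that the carbonyl would gain the strongly bound arrangement of carbon dioxide. It concluded that the step should run strongly downhill, and it expected a barrier of the kind crossed on ordinary heating.

For the two lengths, the forecaster reasoned that C8-O1 would be the weaker and more polarizable bond. It expected O1 to carry developing negative charge and C8 to draw allylic stabilization from C6. It concluded that C8-O1 should be stretched beyond C7-C5 at the transition state, with C7-C5 a plain carbon-carbon bond. Both bonds should be stretched yet still interacting, so the transition state should sit midway between the bicyclic reactant and the separated products. The forecaster judged it central.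

Now the energies. The level is ωB97M-V/def2-TZVP//B3LYP-D3(BJ)/def2-SVP in the gas phase and the energies are given in electronic energy with zero-point energy, unless something else is named; a barrier is counted from the minimum at the reactant end of the path.

The calculation gives a barrier of 37.2 kcal/mol in electronic energy with zero-point energy above the minimum at the reactant end of the path at ωB97M-V/def2-TZVP//B3LYP-D3(BJ)/def2-SVP in the gas phase.

The blind forecast of 28.0 kcal/mol for the barrier in electronic energy with zero-point energy above the minimum at the reactant end of the path at ωB97M-V/def2-TZVP//B3LYP-D3(BJ)/def2-SVP in the gas phase lies 9.2 kcal/mol under the calculated value.

The step as a whole comes with a reaction energy of -9.3 kcal/mol in electronic energy with zero-point energy between the minima at the two ends of the path at ωB97M-V/def2-TZVP//B3LYP-D3(BJ)/def2-SVP in the gas phase.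

Back to the geometry of the bridge. It begins with C7-C5 measuring 1.53 Å at the reactant end of the path, beside C8-O1 measuring 1.45 Å.

The optimised structure has C7-C5 measuring 1.79 Å at the transition state.

The forecast of 2.10 Å for C7-C5 is 0.31 Å longer than the calculated value.

The other breaking bond shows C8-O1 measuring 2.19 Å.

The forecast of 2.30 Å for C8-O1 is 0.11 Å longer than the calculated value and counts as a hit.

Lengths cover only the two breaking bonds, and the ring and the bridge need bond orders as well. Bond orders are Wiberg bond orders in the IAO basis and charges are IAO charges, at B3LYP-D3(BJ)/def2-SVP.

In the carbon ring the computed structure has a C7-C3 bond order of 1.28 at the transition state and a C6-C8 bond order of 1.44, beside a C3-C6 bond order of 1.44. The bridge itself has an O1-C5 bond order of 1.52.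

For the breaking pair the values are a C7-C5 bond order of 0.58 and a C8-O1 bond order of 0.27.

How far has each of the two come? C7-C5 has made 38% of its change in bond order, and C8-O1 has made 71% of its change in bond order.

At the transition state, C8-O1 is further along than C7-C5.

Along the path the bonds change in one stage.

The two breaking bonds have made 55% of their change in bond order on average at the transition state.

The blind forecast that the transition state would be central holds: this is a central transition state.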